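`[F:1][C:5][F:3].CC[C:8]#[C:2]c1c(F)c(F)c(F)c(F)c1F`

C5-C8 and C5-C2 are the two bonds to be made in `[F:1][C:5][F:3].CC[C:8]#[C:2]c1c(F)c(F)c(F)c(F)c1F>>CC[C:8]1=[C:2](c2c(F)c(F)c(F)c(F)c2F)[C@@:5]1([F:1])[F:3]`.

As drawn, from left to right, this step is an addition of a singlet carbene to an alkyne (a cyclopropene forms).

What does the carbon that arrives bring with it? The left partner is the difluorocarbene `[F:1][C:5][F:3]`. Its carbon, C5, is bonded to two fluorine atoms, F1 and F3, and to nothing else. It carries no hydrogen and no formal charge.

What does it meet? The other partner is the alkyne `CC[C:8]#[C:2]c1c(F)c(F)c(F)c(F)c1F`, with C8 and C2 as its two triply bonded carbons. C8 bears an ethyl group through the group's methylene carbon. C2 bears a pentafluorophenyl group, a six-membered aromatic carbon ring with a fluorine on each of five ring carbons; the sixth ring carbon is the one bonded to C2. The two alkyne carbons therefore carry different groups, and neither carries a hydrogen.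

What is gone on the product side? No atom leaves either partner, and two molecules become one. C8-C2 is a triple bond on the left and a double bond on the right, which is the one change between atoms that were already bonded.

What stands on the right? The product is `CC[C:8]1=[C:2](c2c(F)c(F)c(F)c(F)c2F)[C:5]1([F:1])[F:3]`. C5, C8 and C2 make up a three-membered ring, with the double bond between C8 and C2 and with C5 as the ring's saturated carbon. C5 now has four single bonds, to F1, F3, C8 and C2.

The energies are electronic, in the gas phase; reaction energies are differences between the separate, relaxed molecules of the two sides; the two levels differ in how the energy is computed, not in the structures: the geometries are those of B3LYP-D3(BJ)/def2-SVP.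

This step's reaction energy reads -57.5 kcal/mol at B3LYP-D3(BJ)/def2-SVP and -51.2 kcal/mol at ωB97M-V/def2-TZVP: a shift of +6.3 kcal/mol.

For this class (239 counted steps), the median shift is +6.1 kcal/mol, with eight of ten between +5.0 kcal/mol and +7.3 kcal/mol; this step is among those counted and lies inside that span.

Given a further step of the class, the class's rule gives that step's reaction energy at ωB97M-V/def2-TZVP as the one at B3LYP-D3(BJ)/def2-SVP plus 6.1 kcal/mol, give or take 1.2 kcal/mol, as far as that span reaches from the median; the margin is on the shift between the two levels alone, not on how accurate either level is.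

This step by the rule: -57.5 kcal/mol plus 6.1 kcal/mol comes to -51.4 kcal/mol, against -51.2 kcal/mol at ωB97M-V/def2-TZVP, a gap of 0.2 kcal/mol, inside the margin.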